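Start with what is drawn: `N#CC[N+:8]([B-:1](Cl)(Cl)[CH2:3][CH:4]=[CH2:9])=[CH2:7]>>N#CC[N:8]([B:1](Cl)Cl)[CH2:7][CH2:9][CH:4]=[CH2:3]`. On the left, B1 carries a formal negative charge and holds two chlorines, N8, and the allyl group through C3. N8 carries the formal positive charge, a methylene that bears the cyano group, and a double bond to the imine carbon C7. C9 is the terminal alkene carbon of the allyl group. On the right, the formal charges are gone, C7 is bonded to C9, the alkene lies between C4 and C3, and B1 holds only its two chlorines and N8.

As drawn, from left to right, this step is a transfer of the allyl group from boron to the imine carbon within the adduct of an allylborane with an imine, over a ring of six, giving an aminoborane.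

Reading across the drawing, C9-C7 forms and C3-B1 breaks. C4-C3 rises to a double bond, while C9-C4 drops to a single bond, and N8-C7 drops to a single bond too.

For a chemist planning this step, the plain question is how high the climb from the adduct to the saddle point is. One saddle point can be quoted as several numbers, though. Which number is meant? What changes with the kind of energy? What changes with the place where the count starts?

Here the level is ωB97M-V/def2-TZVP//B3LYP-D3(BJ)/def2-SVP in the gas phase, energies are told in electronic energy and a barrier is measured from the reactant at its lowest located minimum, save where something else is named. Counted that way, the saddle point sits at a barrier of 16.4 kcal/mol at ωB97M-V/def2-TZVP//B3LYP-D3(BJ)/def2-SVP in the gas phase, in electronic energy, above the reactant at its lowest located minimum.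

Now go through the kinds of energy for this saddle point, one kind after another. Zero-point energy comes in next, with a barrier of 16.4 kcal/mol at ωB97M-V/def2-TZVP//B3LYP-D3(BJ)/def2-SVP in the gas phase, in electronic energy with zero-point energy, above the reactant at its lowest located minimum. Enthalpy stands at a barrier of 15.7 kcal/mol at ωB97M-V/def2-TZVP//B3LYP-D3(BJ)/def2-SVP in the gas phase, in enthalpy, above the reactant at its lowest located minimum. Free energy brings a barrier of 17.5 kcal/mol at ωB97M-V/def2-TZVP//B3LYP-D3(BJ)/def2-SVP in the gas phase, in free energy (harmonic, 1 atm), above the reactant at its lowest located minimum. Going from electronic energy to free energy (harmonic, 1 atm) at B3LYP-D3(BJ)/def2-SVP in the gas phase raises the barrier, counted from the reactant at its lowest located minimum, by 1.1 kcal/mol.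

The treatment of low modes after Grimme gives each vibration an entropy between that of a harmonic oscillator and that of a free rotor, nearer the rotor the softer the vibration, and it leaves zero-point energy and enthalpy harmonic. With that treatment, the calculation arrives at a barrier of 17.3 kcal/mol at ωB97M-V/def2-TZVP//B3LYP-D3(BJ)/def2-SVP in the gas phase, in free energy (low modes after Grimme, 1 atm), above the reactant at its lowest located minimum.

The standard state is the remaining setting to change. The harmonic free energy then stands at a barrier of 17.5 kcal/mol at ωB97M-V/def2-TZVP//B3LYP-D3(BJ)/def2-SVP in the gas phase, in free energy (harmonic, 1 M), above the reactant at its lowest located minimum. The version with low modes after Grimme stands at a barrier of 17.3 kcal/mol at ωB97M-V/def2-TZVP//B3LYP-D3(BJ)/def2-SVP in the gas phase, in free energy (low modes after Grimme, 1 M), above the reactant at its lowest located minimum.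

From where is the climb counted? Each barrier so far starts from the reactant at its lowest located minimum. The minimum at the reactant end of the path is a starting point of its own, and from it the count comes to a barrier of 13.8 kcal/mol at ωB97M-V/def2-TZVP//B3LYP-D3(BJ)/def2-SVP in the gas phase, in electronic energy, above the minimum at the reactant end of the path.

What remains is where the step leads. The step shows a reaction energy of -26.4 kcal/mol at B3LYP-D3(BJ)/def2-SVP in the gas phase, in electronic energy, between the minima at the two ends of the path. It has a reaction energy of -25.7 kcal/mol at ωB97M-V/def2-TZVP//B3LYP-D3(BJ)/def2-SVP in the gas phase, in electronic energy, between the minima at the two ends of the path. This step's numbers are for its boat transition state, which lies above the chair.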